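How do I read this step from its structures, atom by atom?

Read the groups at the reacting atoms straight off the labelled drawing: `CS[C:4](=[S:3])[O:1][C@@H:8](CCc1cccnc1)[CH3:6]>>CS[C:4]([SH:3])=[O:1].c1cncc(CC[CH:8]=[CH2:6])c1`. As drawn, from left to right, this step is a Chugaev elimination.

On the left stands one molecule, `CS[C:4](=[S:3])[O:1][C@H:8]([CH3:6])CCc1cccnc1`. C4 carries a methylthio group, a double bond to S3 and a single bond to O1. O1 links C4 to C8. C8 bears one hydrogen, the methyl carbon C6 and a two-carbon chain that ends in a pyridine ring, and it is a stereocentre as drawn. The chain joins that ring at a carbon that is not bonded to the ring nitrogen. H6 is one of the three hydrogens of the methyl group on C8.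

On the right stand two molecules. `[CH2:6]=[CH:8]CCc1cccnc1` is a pyridine ring bearing a four-carbon chain that ends in a terminal alkene, with C8 and C6 as its two alkene carbons. C6 has two hydrogens there and C8 has one. `CS[C:4](=[O:1])[SH:3]` is the small molecule built on C4, which is bonded to the methylthio group, to O1 by a double bond, and to S3, a sulfur that bears the former H6.

Now the bonds, one at a time. H6-S3 forms. H6-C6 breaks, and C8-O1 breaks. C6-C8 rises to a double bond. O1-C4 rises to a double bond, and C4-S3 drops to a single bond. At the transition state, S3, C4, O1, C8, C6 and H6 form a ring of six atoms.

The two levels differ in how the energy is computed, not in the structures: the geometries are those of B3LYP-D3(BJ)/def2-SVP; each reaction energy is taken between the separate, relaxed molecules of the two sides; the comparison is of electronic energies in the gas phase. From B3LYP-D3(BJ)/def2-SVP to B3LYP-D3(BJ)/def2-TZVP this step's reaction energy goes from 18.4 kcal/mol to 11.6 kcal/mol: the reaction energy shifts by -6.8 kcal/mol. Among the 224 steps counted for this class, the shift has its median at -6.0 kcal/mol; -7.4 kcal/mol to -5.0 kcal/mol holds eight of ten; among those counted, this step lies inside that span. Given a further step of the class, the reaction energy at B3LYP-D3(BJ)/def2-TZVP is estimated as the one at B3LYP-D3(BJ)/def2-SVP less 6.0 kcal/mol, allowing 1.4 kcal/mol, that span's farthest reach from its median; that margin is on the change of level alone. On this step: 18.4 kcal/mol less 6.0 kcal/mol gives 12.4 kcal/mol, where B3LYP-D3(BJ)/def2-TZVP gives 11.6 kcal/mol, a gap of 0.8 kcal/mol, inside the margin; without the median shift the two values lie 6.8 kcal/mol apart.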